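A: In `[CH:3]#[N+:4][O-:6].O=C(Oc1ccccc1)[CH:7]=[CH2:9]>>O=C(Oc1ccccc1)[C@H:7]1[O:6][N:4]=[CH:3][CH2:9]1`, which bonds have to be made and broken, and how high is the barrier of this step?

B: Two bonds have to form, C3-C9 and O6-C7, and nothing has to break outright. Two existing bonds change as drawn: C3-N4 drops to a double bond and C9-C7 drops to a single bond.

Read the partners one at a time. One partner, `[CH:3]#[N+:4][O-:6]`, is a chain of three heavy atoms. C3 stands at one end, carries one hydrogen and is triply bonded to N4. N4 bears a formal plus charge. O6 stands at the other end, singly bonded to N4, with a formal minus charge. The other partner, `O=C(Oc1ccccc1)[CH:7]=[CH2:9]`, is the phenyl ester of acrylic acid. Its carbon-carbon double bond joins C7, which bears the ester group, to C9, a methylene end.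

Now pair up the ends. Both ends of the chain need a new partner, and the two carbons of the double bond are the ones on offer. The product, `O=C(Oc1ccccc1)[C@H:7]1[O:6][N:4]=[CH:3][CH2:9]1`, shows the pairing: C3 goes to the methylene end C9, and O6 goes to C7. Walking round the product from C7, one meets O6, N4, C3 and C9, and then C7 again, so the chain and the double bond have closed into one ring. The ester group stands on C7, right beside the ring oxygen O6, and the phenyl group takes no part as drawn. C7 turns into a stereocentre, with hydrogen, O6, C9 and the ester carbon around it. C9 keeps its two hydrogens, C3 keeps its one, and N4 and O6 carry no formal charge in the product. All of this happens in one step. At its saddle point the reacting atoms form a ring of five atoms, and the ester carbonyl group is s-cis to the reacting C9-C7 double bond.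

Energies are electronic, at B3LYP-D3(BJ)/def2-SVP; the barrier is counted from the complex of the two partners; each number in a solvent rests on single points at the gas-phase geometries and is set against the gas phase; 0.5 kcal/mol or less counts as about the same.

The calculation gives this step a barrier of 13.1 kcal/mol in the gas phase.

With the conductor-like model, acetonitrile lowers the barrier by 0.9 kcal/mol; toluene lowers it by 0.4 kcal/mol: the second counts as about the same as in the gas phase.

With SMD, acetonitrile lowers the barrier by 1.3 kcal/mol; toluene lowers it by 0.6 kcal/mol.

Which of the two continuum models is used, the conductor-like one or SMD, moves the barrier by no more than 0.5 kcal/mol for either solvent.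

Charges are IAO charges.

The labelled atoms are C3, N4 and O6 of the three-atom chain and C7 and C9 of the carbon-carbon double bond: at these atoms C3-C9 and O6-C7 form, C3-N4 drops to a double bond and C9-C7 drops to a single bond.

The labelled atoms bear 0.19 e less charge, whatever its sign, at the transition state than at the reactant end of the path.

Take 100 steps computed alike whose labelled atoms bear over 0.10 e less charge, signs aside, at the transition state: acetonitrile in the conductor-like model lowers the barrier in 31 of them, leaves it about the same in 36 and raises it in 33; this step is among the 31 with the lower barrier; in SMD acetonitrile lowers this step's barrier.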